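`CCC(=O)/[CH:7]=[S+:3]/[O-:4].COC(=O)[C:9]#[C:6]C(F)(F)F`

Look at five atoms on the board: C7, S3 and O4 of the sulfine, C6 and C9 of the alkyne. These five make up the ring in which the bonds change, and you can keep them in view as we read the reaction as drawn: `CCC(=O)/[CH:7]=[S+:3]/[O-:4].COC(=O)[C:9]#[C:6]C(F)(F)F>>CCC(=O)[C@@H:7]1[S:3][O:4][C:9](C(=O)OC)=[C:6]1C(F)(F)F`. As drawn, from left to right, this step is a 1,3-dipolar cycloaddition of a sulfine (a thiocarbonyl oxide) to an alkyne. This sulfine has two forms, and this step starts from the one with the larger group on carbon across from the oxygen; its barrier and reaction energy count from that form alone.

Now read the structures with me. In the sulfine, C7 carries one hydrogen and the carbonyl group with its ethyl chain. C7 is drawn double to S3, S3 is joined to O4, and the formal charges sit as plus on S3 and minus on O4. In the alkyne, C6 bears the trifluoromethyl group and C9 bears the methyl ester group, with a triple bond between C6 and C9. Two bonds form: C7-C6 and O4-C9. Go round the new ring and you meet C7, S3, O4, C9, C6 and then C7 again. C7-S3 drops to a single bond, and C6-C9 is drawn double in the ring. The drawn ring carries no formal charges, and C7 keeps its hydrogen and its carbonyl group, with the ester group on C9 and the trifluoromethyl group on C6.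

A note on the numbers to come. From here on, the level is B3LYP-D3(BJ)/def2-SVP in the gas phase, the energies are given in electronic energy and a barrier is counted from the complex of the two partners, unless something else is named. Bond orders are Wiberg bond orders in the IAO basis and charges are IAO charges.

Now walk the path from the sulfine and the alkyne toward the ring. The path runs in one stage. Where does the transition state lie? The transition state comes at 43% of the stretch of the path in which the bonds change. Watch C7-C6 and O4-C9 at that place: the point at 43% of the stretch of the path in which the bonds change has an electronic energy at B3LYP-D3(BJ)/def2-SVP in the gas phase of 16.0 kcal/mol above the complex of the two partners, with 2.18 Å for C7-C6 (bond order 0.36), 2.15 Å for O4-C9 (0.29). How high is that barrier, then? The calculation gives a 16.0 kcal/mol barrier above the complex of the two partners, in electronic energy at B3LYP-D3(BJ)/def2-SVP in the gas phase, and right beside it stands a 22.9 kcal/mol barrier above the complex of the two partners, in electronic energy at ωB97M-V/def2-TZVP//B3LYP-D3(BJ)/def2-SVP in the gas phase. How far have the two forming bonds come by that place? The two forming bonds have made 31% of their change in bond order at the transition state, on average: by that measure (under 40% early, over 60% late) it is early; where it lies on the way, in per cent of the stretch, is another measure.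

Now walk on along the path and take C7-C6 and O4-C9 once more: the point at 74% of the stretch of the path in which the bonds change has an electronic energy at B3LYP-D3(BJ)/def2-SVP in the gas phase of 3.4 kcal/mol below the complex of the two partners, with 1.79 Å for C7-C6 (bond order 0.82), 1.75 Å for O4-C9 (0.76). The point at 74% of that stretch is not the path's end: its energy stands 53.2 kcal/mol above the minimum at the product end of the path. For the step as drawn, the computed result is a -56.6 kcal/mol reaction energy between the minima at the two ends of the path, in electronic energy at B3LYP-D3(BJ)/def2-SVP in the gas phase. The def2-SVP basis is too small for the bonds of oxidised sulfur. B3LYP-D3(BJ)/def2-SVP puts this step's reaction energy too low: on the same geometries ωB97M-V/def2-TZVP gives -49.7 kcal/mol.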